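What can be read off before anything is computed? In the azide `COC[N:1]=[N+:8]=[N-:5]`, the methoxymethyl group sits on N1, N8 is the central nitrogen, and N5 is the terminal nitrogen with no group on it. In the alkyne `c1coc([C:7]#[CH:3])c1`, the furan ring sits on C7, and C3 carries a hydrogen. Nothing in the drawing says which end of the azide has to meet which end of the alkyne, and that is the fork.

The two molecules can meet in two ways, and each way closes a ring of five atoms. On the path called substituted carbon at terminal nitrogen, drawn as `COC[N:1]=[N+:8]=[N-:5].c1coc([C:7]#[CH:3])c1>>COC[n:1]1[n:8][n:5][c:7](-c2ccco2)[cH:3]1`, N1-C3 and N5-C7 form, and the product is `COCn1cc(-c2ccco2)nn1`. On the path called substituted carbon at substituted nitrogen, drawn as `COC[N:1]=[N+:8]=[N-:5].c1coc([C:7]#[CH:3])c1>>COC[n:1]1[n:8][n:5][cH:3][c:7]1-c1ccco1`, N1-C7 and N5-C3 form, and the product is `COC[n:1]1[n:8][n:5][cH:3][c:7]1-c1ccco1`. Where N1 joins C7, the two groups end on neighbouring ring atoms.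

What could set one orientation apart before any energy is known? The forecaster reasoned that the furan ring would feed electron density into the triple bond and make the alkyne the nucleophilic partner. It thought that C3 would be the nucleophilic carbon, and mistook N1 for the electrophilic nitrogen, which in an azide is the terminal one. By the same mistake, the forecaster reasoned that N5 would pair with C7 as the nucleophilic end of the azide, though that end is really the substituted nitrogen. The forecaster expected that the methoxymethyl group and the furan ring would get in each other's way across a forming N1-C7 bond. The forecaster judged that the substituted carbon at terminal nitrogen path would have the lower barrier.

The level is ωB97M-V/def2-TZVP//B3LYP-D3(BJ)/def2-SVP in the gas phase, the energies are given in electronic energy and a barrier is counted from the separated molecules, unless something else is named. The blind forecast that the substituted carbon at terminal nitrogen path would have the lower barrier does not hold: the barrier in electronic energy above the separated molecules at ωB97M-V/def2-TZVP//B3LYP-D3(BJ)/def2-SVP in the gas phase on the substituted carbon at terminal nitrogen path, 17.8 kcal/mol, and that on the substituted carbon at substituted nitrogen path, 17.6 kcal/mol, are about the same.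

Two barriers say nothing yet about the saddle points behind them, so the geometry has to be looked at. Bond orders are Wiberg bond orders in the IAO basis, at B3LYP-D3(BJ)/def2-SVP. Start with the bonds that form on the path where N1 meets C3. N1-C3 at the transition state of the substituted carbon at terminal nitrogen path, 2.15 Å, is shorter than N5-C7, 2.27 Å. Does a gap in length mean that one bond has come further than the other? At the transition state of the substituted carbon at terminal nitrogen path, N1-C3 and N5-C7 are about equally far along.

The same two questions go to the path where N1 meets C7. N1-C7 at the transition state of the substituted carbon at substituted nitrogen path, 2.23 Å, is longer than N5-C3, 2.12 Å, and at the transition state of the substituted carbon at substituted nitrogen path, N5-C3 and N1-C7 are about equally far along. Where along the reaction coordinate do these saddle points stand? The transition state is early in both paths.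

Now back to the energies, with a sceptic's eye on the size of the gap. How wide is it? The barrier in electronic energy above the separated molecules at ωB97M-V/def2-TZVP//B3LYP-D3(BJ)/def2-SVP in the gas phase of the substituted carbon at substituted nitrogen path and that of the substituted carbon at terminal nitrogen path lie 0.2 kcal/mol apart, which counts as about the same. Is that enough to separate them? The substituted carbon at substituted nitrogen path and the substituted carbon at terminal nitrogen path lie too close to name a winner.

Might something else tell the paths apart? The products are the next place to look. The reaction energy in electronic energy between the separate, relaxed molecules of the two sides at ωB97M-V/def2-TZVP//B3LYP-D3(BJ)/def2-SVP in the gas phase on the substituted carbon at terminal nitrogen path, -76.3 kcal/mol, and that on the substituted carbon at substituted nitrogen path, -76.2 kcal/mol, are about the same. What about the progress of the bonds at the saddle point? The two paths are about the same in the mean share of their change in bond order that the two forming bonds have made and the synchronicity, all at the transition state. And the barriers from the geometry's own level? The barrier in electronic energy above the separated molecules at B3LYP-D3(BJ)/def2-SVP in the gas phase on the substituted carbon at terminal nitrogen path, 12.2 kcal/mol, and that on the substituted carbon at substituted nitrogen path, 11.6 kcal/mol, are about the same.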